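`CC(C)(C)[C:9]([CH2:1][O:3][CH:5]=[CH2:6])=[CH2:7]`

Let me list the bonds. C6-C7 forms. O3-C1 breaks. That is one bond made and one bond broken.

I write the reactant with its labels, `CC(C)(C)[C:9]([CH2:1][O:3][CH:5]=[CH2:6])=[CH2:7]`. I set the product beside it, `CC(C)(C)[C:9](=[CH2:1])[CH2:7][CH2:6][CH:5]=[O:3]`. I commit to reading them atom by atom.

O3 sits between the methylene C1 and the vinyl carbon C5. C5 is doubly bonded to the terminal methylene C6. C1 is attached to C9. C9 carries the tert-butyl group and a double bond to the methylene C7.

Now the product. C7 is joined to C6. O3 is gone from C1 and is the oxygen of an aldehyde at C5. C9 still carries the tert-butyl group.

Four bonds change their order as drawn. C5-O3 rises to a double bond. C1-C9 rises to a double bond. C6-C5 drops to a single bond. C9-C7 drops to a single bond.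

I count the reacting atoms: C1, O3, C5, C6, C7, C9. At the transition state they form a ring of six atoms, and its shape in the calculation is a boat.

My questions. Where on the path does the transition state lie? How high is it? Do C6-C7 and O3-C1 change together, or one after the other? What do the two bonds look like at the top, and what near the product end?

I need conventions in place. For the bonds, the bond orders are of Wiberg's kind, in the IAO basis. For the energies, unless something else is named, an energy here is an electronic energy at B3LYP-D3(BJ)/def2-SVP in the gas phase, and a barrier is counted from the minimum at the reactant end of the path.

I go to the top of the path. There I look at two distances, the gap between the two methylene ends C6 and C7 and the stretch between O3 and C1. On the computed path, 42% into the stretch of the path in which the bonds change, the electronic energy at B3LYP-D3(BJ)/def2-SVP in the gas phase stands at 31.9 kcal/mol above the minimum at the reactant end of the path; C6-C7 is 2.43 Å long (bond order 0.29), O3-C1 is 1.99 Å long (0.38).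

Is that point the saddle itself? In the calculation, the transition state comes at 42% of the stretch of the path in which the bonds change. On its character, judged by how far the bond changes have come, the transition state is central.

Now the height. The climb comes out as a barrier of 31.9 kcal/mol in electronic energy above the minimum at the reactant end of the path at B3LYP-D3(BJ)/def2-SVP in the gas phase. A second energy on the same geometry yields a barrier of 38.0 kcal/mol in electronic energy above the minimum at the reactant end of the path at ωB97M-V/def2-TZVP//B3LYP-D3(BJ)/def2-SVP in the gas phase.

Next I walk on toward the product end. I keep my eye on the same two atom pairs and on the energy. Close to the end of the stretch, 98% into the stretch of the path in which the bonds change, the electronic energy at B3LYP-D3(BJ)/def2-SVP in the gas phase stands at 3.3 kcal/mol above the minimum at the reactant end of the path; C6-C7 is 1.71 Å long (bond order 0.90), O3-C1 is 2.45 Å long (0.03).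

One question is still open, the sequence of the two bonds. I take each bond by itself. O3-C1 reaches half of its change at 36% of the stretch of the path in which the bonds change. C6-C7 reaches half of its change at 57% of that stretch.

Is there any pause between them? By the computed profile, the path has a single stage.

As for the sequence, along the path O3-C1 changes before C6-C7.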